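`C[C-:5]([CH:9]=[CH2:2])[N+:3]#[C:8]c1cccc(C#N)c1`

Notes to self on this step, so I can redo it from the drawing alone. Start with what sits where. C8 carries an aryl ring, and that ring has a cyano group meta to C8. On its other side C8 is triple-bonded to N3, which has a formal plus charge. N3 is joined to C5, which has a formal minus charge and carries two groups: a methyl group and a vinyl group. The vinyl group is C9 and C2, with C9 on C5 and C2 as the methylene end. So the reacting atoms make an open chain of five: C8, N3, C5, C9, C2.

The step as drawn: `C[C-:5]([CH:9]=[CH2:2])[N+:3]#[C:8]c1cccc(C#N)c1>>C[C:5]1=[CH:9][CH2:2][C:8](c2cccc(C#N)c2)=[N:3]1`

The step drawn here, read from left to right, is a 1,5-electrocyclisation of a C-vinyl nitrile ylide.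

The product as drawn has a five-membered ring. Going round it, the atoms are C5, C9, C2, C8 and N3. C8-C2 forms, and that closes the chain at its two ends. C5-C9 rises to a double bond, C9-C2 drops to a single bond and C8-N3 drops from a triple to a double bond. C5-N3 is drawn single on both sides. C2 keeps both of its hydrogens and C9 keeps its one, so nothing but bonds moves. The methyl group stays on C5 and the aryl ring stays on C8. Neither C5 nor N3 carries a formal charge on the right side.

One convention for these notes: unless something else is named, an energy here is an electronic energy at B3LYP-D3(BJ)/def2-SVP in the gas phase and a barrier is counted from the minimum at the reactant end of the path. Also, bond orders are Wiberg bond orders in the IAO basis.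

The bond to look at is C8-C2. The point at 25% of the stretch of the path in which the bonds change has an electronic energy at B3LYP-D3(BJ)/def2-SVP in the gas phase of 9.9 kcal/mol above the minimum at the reactant end of the path, with 2.53 Å for C8-C2 (bond order 0.25).

Where does the transition state lie? The transition state comes at 31% of the stretch of the path in which the bonds change.

How high is the barrier? The calculation puts the climb at a 10.1 kcal/mol barrier at B3LYP-D3(BJ)/def2-SVP in the gas phase, in electronic energy, above the minimum at the reactant end of the path. Beside it stands an 8.3 kcal/mol barrier at ωB97M-V/def2-TZVP//B3LYP-D3(BJ)/def2-SVP in the gas phase, in electronic energy, above the minimum at the reactant end of the path.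

Is this transition state early or late? Judged by how far the bond change has come at the transition state, 24% (under 40% early, over 60% late), the transition state is early; the per cent of the stretch says where it lies on the way, which is another measure. The path runs in one stage.

Where on the stretch does the change in C8-C2 reach its midpoint? C8-C2 reaches half of its change at 51% of the stretch of the path in which the bonds change.

Stay with C8-C2 for the next look. The point at 98% of the stretch of the path in which the bonds change has an electronic energy at B3LYP-D3(BJ)/def2-SVP in the gas phase of 30.6 kcal/mol below the minimum at the reactant end of the path, with 1.67 Å for C8-C2 (bond order 0.95).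

From the point at 98% of that stretch the energy has 15.6 kcal/mol yet to fall to the minimum at the product end of the path. The step has a -46.2 kcal/mol reaction energy at B3LYP-D3(BJ)/def2-SVP in the gas phase, in electronic energy, between the minima at the two ends of the path. With the geometries unchanged, a better level, ωB97M-V/def2-TZVP, gives this step a reaction energy of -53.9 kcal/mol.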